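`COC(OC)[C:9]1=[CH:2][CH:5]=[CH:8][S:3][C:4]1(C)C`

As the group on C9 is varied, how high is the barrier to opening the sulfur ring, and which other computed quantity changes from member to member along with it? The position that varies is C9, and four groups are tried on it: dimethoxymethyl, 4-cyanophenyl, phenoxy and hydrogen. The reaction of the dimethoxymethyl member is `COC(OC)[C:9]1=[CH:2][CH:5]=[CH:8][S:3][C:4]1(C)C>>COC(OC)[C:9](/[CH:2]=[CH:5]\[CH:8]=[S:3])=[C:4](C)C`.

Each reactant carries a six-membered ring with one sulfur atom and five carbon atoms, and one ring carbon bears two methyl groups. All four members share the same change: S3-C4 breaks, and the ring opens to a chain. As drawn, C4-C9 rises to a double bond, C2-C5 rises to a double bond and S3-C8 rises to a double bond, which gives the chain a carbon-sulfur double bond at its end. C9-C2 drops to a single bond, and C5-C8 drops to a single bond.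

The varied group stands on C9, and C9 is bonded directly to C4, the carbon that gives up the sulfur. Read by the atom that joins each group to C9, the members fall into three sets. Dimethoxymethyl and 4-cyanophenyl join through carbon: in `COC(OC)[C:9]1=[CH:2][CH:5]=[CH:8][S:3][C:4]1(C)C` that carbon bears two methoxy groups, and in `C[C:4]1(C)[S:3][CH:8]=[CH:5][CH:2]=[C:9]1c1ccc(C#N)cc1` it belongs to a benzene ring with a cyano group at the opposite ring position. Phenoxy joins through oxygen, as in `C[C:4]1(C)[S:3][CH:8]=[CH:5][CH:2]=[C:9]1Oc1ccccc1`, and `C[C:4]1(C)[CH:9]=[CH:2][CH:5]=[CH:8][S:3]1` has hydrogen on C9.

How high is the barrier in each set? Barriers are counted from the reactant at its lowest located minimum; unless something else is named they are given in electronic energy, in the gas phase, at ωB97M-V/def2-TZVP//B3LYP-D3(BJ)/def2-SVP. For the two groups joined through carbon, the barrier in electronic energy above the reactant at its lowest located minimum at ωB97M-V/def2-TZVP//B3LYP-D3(BJ)/def2-SVP in the gas phase for the dimethoxymethyl member, 32.4 kcal/mol, is higher than that for the 4-cyanophenyl member, 30.7 kcal/mol. With oxygen on C9 the calculation gives a 31.9 kcal/mol barrier in electronic energy above the reactant at its lowest located minimum at ωB97M-V/def2-TZVP//B3LYP-D3(BJ)/def2-SVP in the gas phase for the phenoxy member. With hydrogen on C9 the ring opens over a 30.9 kcal/mol barrier in electronic energy above the reactant at its lowest located minimum at ωB97M-V/def2-TZVP//B3LYP-D3(BJ)/def2-SVP in the gas phase for the hydrogen member. The series as a whole spans a range of 1.7 kcal/mol between the lowest and the highest value of the barrier in electronic energy above the reactant at its lowest located minimum at ωB97M-V/def2-TZVP//B3LYP-D3(BJ)/def2-SVP in the gas phase in the series.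

Does the reaction energy change along with the barrier? In rising order of the reaction energy in electronic energy between the separate, relaxed molecules of the two sides at ωB97M-V/def2-TZVP//B3LYP-D3(BJ)/def2-SVP in the gas phase: the hydrogen member, 17.2 kcal/mol; the 4-cyanophenyl member, 19.4 kcal/mol, and the phenoxy member, 20.2 kcal/mol, about the same; the dimethoxymethyl member, 23.2 kcal/mol.

The next quantity is the progress of the breaking bond. By bond order is meant the Wiberg bond order in the IAO basis, at B3LYP-D3(BJ)/def2-SVP. How far has S3-C4 come at the transition state? S3-C4 stands at 77% of its change in bond order at the transition state of the dimethoxymethyl member, and S3-C4 stands at 73% of its change in bond order at the transition state of the 4-cyanophenyl member. S3-C4 stands at 73% of its change in bond order at the transition state of the phenoxy member, and S3-C4 stands at 74% of its change in bond order at the transition state of the hydrogen member. The transition state is late in all four members.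

And the length of S3-C4 at that point? In rising order of the length of S3-C4 at the transition state: the phenoxy member, 2.64 Å, and the 4-cyanophenyl member, 2.65 Å, and the hydrogen member, 2.65 Å, about the same; the dimethoxymethyl member, 2.70 Å.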